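The groups on and next to the reacting atoms can be read straight off the drawing: `C[C:8]#[N+:2][O-:5].C[C:6](C)=[N:3]C(F)(F)F>>C[C:8]1=[N:2][O:5][C:6](C)(C)[N:3]1C(F)(F)F`. As drawn, from left to right, this step is a 1,3-dipolar cycloaddition of a nitrile oxide to an imine. In the nitrile oxide `C[C:8]#[N+:2][O-:5]`, C8 carries a methyl group and is triply bonded to N2. N2 bears a formal positive charge and is singly bonded to O5, which bears a formal negative charge. In the imine `C[C:6](C)=[N:3]C(F)(F)F`, C6 carries two methyl groups and is doubly bonded to N3. N3 carries a trifluoromethyl group, whose three fluorines sit on the carbon bonded to N3. Two bonds form: C8-N3 forms between the carbon of the nitrile oxide and the nitrogen of the imine, and O5-C6 forms between the oxygen of the nitrile oxide and the carbon of the imine. C8-N2 drops to a double bond, and N3-C6 drops to a single bond. In the product `C[C:8]1=[N:2][O:5][C:6](C)(C)[N:3]1C(F)(F)F`, the atoms C8, N2, O5, C6 and N3 make up a five-membered ring, and every atom is formally neutral. All barriers rest on electronic energies from B3LYP-D3(BJ)/def2-SVP; every barrier is taken from the separated molecules; the structures are the gas-phase ones throughout, and a solvent model is laid on them in single-point calculations. The barrier of this step is 5.5 kcal/mol in the gas phase, 9.8 kcal/mol in a conductor-like polarizable continuum model of acetonitrile; the shift with the change of medium is +4.3 kcal/mol. Looking at all 73 counted steps of this class, the median shift of the barrier is +2.2 kcal/mol; eight of ten lie between +0.6 kcal/mol and +3.2 kcal/mol; this step, itself counted, lies above that span. Should a further step of the class come up, the barrier in the gas phase plus 2.2 kcal/mol serves as the estimate of the one in the conductor-like model of acetonitrile; that estimate has a margin of 1.6 kcal/mol, the span's greatest distance from the median; the margin speaks of the shift alone and leaves open whether the continuum model is right; with 1.6 kcal/mol of margin on 2.2 kcal/mol, eight cases of ten share the sign of the shift, while its size runs from +0.6 kcal/mol to +3.2 kcal/mol. On the present step 5.5 kcal/mol plus 2.2 kcal/mol comes out at 7.7 kcal/mol, beside 9.8 kcal/mol computed in the conductor-like model of acetonitrile, and that leaves 2.1 kcal/mol, outside the margin; without the 2.2 kcal/mol of the rule the gap is 4.3 kcal/mol.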